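`[CH2:1]=[N+:7]=[N-:3].CS(=O)(=O)[C:4]#[N:2]>>CS(=O)(=O)[C:4]1=[N:2][N:3]=[N:7][CH2:1]1`

`C[CH:1]=[N+:7]=[N-:3].CS(=O)(=O)[C:4]#[N:2]>>CS(=O)(=O)[C:4]1=[N:2][N:3]=[N:7][C@@H:1]1C`

The pair shown is made of two reactions of a single class: from left to right as drawn, a 1,3-dipolar cycloaddition of a diazo compound to a cyano group each time.

One change separates the two structures: C1 carries two hydrogens in the hydrogen member, and in the methyl member a methyl group replaces one of them. The left-hand side of the hydrogen member holds diazomethane and methanesulfonyl cyanide; the left-hand side of the methyl member holds diazoethane and the same cyanide. The diazo chain runs C1, N7, N3, with a formal positive charge on N7 and a formal negative charge on N3. In the cyanide, C4 bears the sulfonyl group and is triple-bonded to N2. Each right-hand side is a single molecule with a ring of five atoms: C1, C4, N2, N3 and N7. The bond changes are the same in both members. C1-C4 forms, and N3-N2 forms. C1-N7 drops to a single bond. C4-N2 is a triple bond on the left-hand side and a double bond on the right-hand side. The formal charges are gone on the right-hand side. The methyl group sits directly on C1 on both sides, an atom whose bonds change: on the diazo carbon on the left, and on the ring carbon between C4 and N7 on the right.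

Neither the kind of energy nor the medium changes: each number is an electronic reaction energy in the gas phase; for both members the reaction energy is taken between the separate, relaxed molecules of the two sides, right-hand side less left-hand side; lower means further towards the negative; at 1.0 kcal/mol or less apart, two reaction energies are too close to call; the structures of reactants and products were optimised once, at B3LYP-D3(BJ)/def2-SVP, and both levels use them.

At M06-2X/def2-TZVP the hydrogen member shows a reaction energy of -22.0 kcal/mol, the methyl member one of -24.8 kcal/mol; the two differ by 2.8 kcal/mol, with the methyl member the lower.

For the reaction energy at ωB97M-V/def2-TZVP the calculation returns -25.5 kcal/mol for the hydrogen member and -28.6 kcal/mol for the methyl member; the methyl member's reaction energy is the lower of the two, by 3.1 kcal/mol.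

The difference, the methyl member's reaction energy less the hydrogen member's, is itself a reaction energy: that of a formal exchange, the methyl member's reaction run forwards and the hydrogen member's run backwards.

On going from M06-2X/def2-TZVP to ωB97M-V/def2-TZVP the reaction energy of the hydrogen member shifts by -3.5 kcal/mol, the one of the methyl member by -3.8 kcal/mol; the difference was -2.8 kcal/mol and becomes -3.1 kcal/mol: a change of 0.3 kcal/mol.

In this class, where 47 pairs of 39 reactions are counted, signs aside, the median is 4.2 kcal/mol for a reaction energy's shift and 0.4 kcal/mol for a difference's change, and 0.7 kcal/mol bounds the change in eight pairs out of ten; ranking is possible at M06-2X/def2-TZVP for 37 pairs: at ωB97M-V/def2-TZVP the ranking comes out the same in 33, opposite in none, too close to call in 4; that count includes this pair.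

For a pair of the class that was not counted, the difference at M06-2X/def2-TZVP is kept as the estimate at ωB97M-V/def2-TZVP, with 0.7 kcal/mol either way covering eight cases out of ten; the lower member stays the lower in 33 of 37 pairs that can be ranked; for a single reaction energy the median shift is 4.2 kcal/mol, two times the difference's 0.4 kcal/mol or more; whether either level is right in itself, these counts do not say.

Carried over unchanged, this pair's difference would be off by 0.3 kcal/mol, within the 0.7 kcal/mol allowed; the ranking is the same both times: the methyl member lies lower at M06-2X/def2-TZVP and at ωB97M-V/def2-TZVP.

How often such an estimate holds was counted on some computed cases of the class; for further cases it may hold less often.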